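Look at the two molecules as drawn: `C=C/C=C/[c:5]1o[cH:1][cH:2][cH:8]1.C1COC([CH:9]=[O:6])O1>>C=C/C=C/[C@@:5]12O[C@@H:1]([CH:2]=[CH:8]1)[O:6][C@H:9]2C1OCCO1`. What sits on the reacting atoms? On the left you have a furan ring. C5, next to the ring oxygen, carries the butadienyl chain, and C1, on the other side of that oxygen, carries a hydrogen. On the right, the aldehyde carbon C9 carries a hydrogen and a dioxolane ring, and O6 is its carbonyl oxygen.

As drawn, from left to right, this step is a hetero-Diels-Alder reaction of a diene with a heterodienophile.

Which bonds have to change? Two bonds form, C5-C9 and C1-O6. C9-O6 drops to a single bond. Inside the old furan ring, C5-C8 and C2-C1 each drop to a single bond, and C8-C2 rises to a double bond. The furan oxygen stays on C5 and C1 as a bridge, and the butadienyl chain stays as drawn on C5.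

At the saddle point the reacting atoms form a ring of six atoms, and the arrangement is endo. That saddle point and the minima on both sides were optimised at B3LYP-D3(BJ)/def2-SVP. Every other level you will meet here is a single point on those geometries.

How high is this saddle point, then, and what does a change of level do to the number? Energies are given in electronic energy at B3LYP-D3(BJ)/def2-SVP in the gas phase and a barrier is counted from the separated molecules, unless something else is named.

Take B3LYP/6-31G(d) to begin with: with B3LYP-D3(BJ)/def2-SVP as the reference, B3LYP/6-31G(d)//B3LYP-D3(BJ)/def2-SVP gives a barrier, counted from the separated molecules, that is 7.6 kcal/mol higher, in electronic energy in the gas phase. Now turn to M06-2X/def2-TZVP: with B3LYP-D3(BJ)/def2-SVP as the reference, M06-2X/def2-TZVP//B3LYP-D3(BJ)/def2-SVP gives a barrier, counted from the separated molecules, that is 1.6 kcal/mol higher, in electronic energy in the gas phase.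

And the barriers themselves? The barrier in electronic energy above the separated molecules in the gas phase, always with the saddle point and the minima on both sides as optimised at B3LYP-D3(BJ)/def2-SVP, comes to 21.9 kcal/mol at B3LYP-D3(BJ)/def2-SVP, 29.5 kcal/mol at B3LYP/6-31G(d) and 23.5 kcal/mol at M06-2X/def2-TZVP.

What about the far end of the path, the product set against the two starting molecules? The geometry's own level gives a reaction energy of 7.7 kcal/mol at B3LYP-D3(BJ)/def2-SVP in the gas phase, in electronic energy, between the separate, relaxed molecules of the two sides. The next single point gives a reaction energy of 14.8 kcal/mol at B3LYP/6-31G(d)//B3LYP-D3(BJ)/def2-SVP in the gas phase, in electronic energy, between the separate, relaxed molecules of the two sides. The remaining one comes out with a reaction energy of 4.3 kcal/mol at M06-2X/def2-TZVP//B3LYP-D3(BJ)/def2-SVP in the gas phase, in electronic energy, between the separate, relaxed molecules of the two sides.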